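`C1COC([C@@H:4]([CH2:6][CH:5]=[CH2:3])[CH:9]=[CH2:7])O1`

Six carbons carry all the change in this step: C3, C5, C6, C4, C9 and C7, and at the saddle point they close up into a six-membered ring with a chair shape. The starting material is `C1COC([C@@H:4]([CH2:6][CH:5]=[CH2:3])[CH:9]=[CH2:7])O1`. Its carbon C4 bears three things: the dioxolane ring, a vinyl group (C9 and C7) and an allyl group (C6, C5 and C3). The two alkene ends, C3 and C7, are not joined in the starting material.

Reading across to the product `C1COC(/[CH:4]=[CH:9]/[CH2:7][CH2:3][CH:5]=[CH2:6])O1`, the bookkeeping is plain. C3-C7 forms. C6-C4 breaks. C4-C9 rises to a double bond and C5-C6 rises to a double bond, while C3-C5 drops to a single bond and C9-C7 drops to a single bond. One carbon-carbon single bond is traded for another, and two double bonds are present on each side. What differs is where they sit: the new alkene at C4 and C9 stands next to the dioxolane carbon, and the chain now runs out through C7 and C3 to a terminal alkene at C5 and C6.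

The geometries, meaning the saddle point and the minima on either side of it, were optimised at B3LYP-D3(BJ)/def2-SVP; every other level is a single point on those same structures. For someone planning to use a number like this, the questions are practical ones. How high is the barrier at the level of the geometries? What do the other levels give for the same saddle point? And does the reaction energy keep its sign from one level to the next?

A convention comes before any energy: what follows is electronic energy at B3LYP-D3(BJ)/def2-SVP in the gas phase wherever nothing else is named, with each barrier counted from the reactant at its lowest located minimum.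

For the barrier, with the saddle point and the minima on both sides kept as optimised at B3LYP-D3(BJ)/def2-SVP, the barrier in electronic energy above the reactant at its lowest located minimum in the gas phase comes to 32.3 kcal/mol at B3LYP-D3(BJ)/def2-SVP, 32.1 kcal/mol at B3LYP-D3(BJ)/def2-TZVP, 35.8 kcal/mol at M06-2X/def2-TZVP and 38.3 kcal/mol at ωB97X-D/6-311+G(d,p).

Next the balance between the two sides. The geometry's own level gives a reaction energy of 0.2 kcal/mol in electronic energy between the separate, relaxed molecules of the two sides at B3LYP-D3(BJ)/def2-SVP in the gas phase. Then comes a reaction energy of -0.7 kcal/mol in electronic energy between the separate, relaxed molecules of the two sides at B3LYP-D3(BJ)/def2-TZVP//B3LYP-D3(BJ)/def2-SVP in the gas phase. The third level returns a reaction energy of -0.3 kcal/mol in electronic energy between the separate, relaxed molecules of the two sides at M06-2X/def2-TZVP//B3LYP-D3(BJ)/def2-SVP in the gas phase, and the fourth a reaction energy of -0.4 kcal/mol in electronic energy between the separate, relaxed molecules of the two sides at ωB97X-D/6-311+G(d,p)//B3LYP-D3(BJ)/def2-SVP in the gas phase.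

Now the shifts in the barrier, each set against the geometry's own level and taken in the same order. To begin, going from B3LYP-D3(BJ)/def2-SVP to B3LYP-D3(BJ)/def2-TZVP//B3LYP-D3(BJ)/def2-SVP, in electronic energy in the gas phase, moves the barrier, counted from the reactant at its lowest located minimum, by 0.2 kcal/mol, which counts as about the same. Next, going from B3LYP-D3(BJ)/def2-SVP to M06-2X/def2-TZVP//B3LYP-D3(BJ)/def2-SVP, in electronic energy in the gas phase, raises the barrier, counted from the reactant at its lowest located minimum, by 3.5 kcal/mol. Finally, going from B3LYP-D3(BJ)/def2-SVP to ωB97X-D/6-311+G(d,p)//B3LYP-D3(BJ)/def2-SVP, in electronic energy in the gas phase, raises the barrier, counted from the reactant at its lowest located minimum, by 5.9 kcal/mol.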